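Put this drawing in front of you before anything else: `C[S@@:7](=[N:2]S(=O)(=O)C1CC1)[C:5](C)(C)[CH3:8]>>C[S:7][NH:2]S(=O)(=O)C1CC1.C[C:5](C)=[CH2:8]`. Seeing it, the forecaster thought of N2 as an internal base, one that would reach for H8 on C8. What can you read off the drawing yourself? S7 carries a methyl group and the tertiary carbon C5, and it is doubly bonded to N2. N2 carries a sulfonyl group with a cyclopropyl ring on it. C5 carries two methyl groups and C8, and H8 sits on C8. In the drawing H8-N2 forms, H8-C8 breaks and C5-S7 breaks, and C8-C5 rises to a double bond while N2-S7 drops to a single bond. Two molecules stand on the right.

The step drawn here, read from left to right, is a syn elimination of a sulfilimine over five centres, the nitrogen taking the beta hydrogen, giving an alkene and a sulfenamide.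

What did the forecaster make of the groups? It reasoned that the sulfonyl group would stabilise the negative character building on nitrogen during the proton transfer. It judged that nitrogen would still remain a decent base. The two methyl groups on C5 should stabilise positive character at that carbon as C5-S7 stretched. The forecaster argued that they would also stabilise the forming alkene. Fragmentation into two molecules should help the free energy, but the cyclic arrangement at the transition state should be fairly ordered. From these points the forecaster inferred one figure for the barrier.

And the geometry? The forecaster expected the tertiary centre to favour a polar path led by carbon-sulfur cleavage, and it guessed a length for C5-S7 on that ground. The hydrogen transfer should be roughly midway, and the forecaster guessed a length for H8-N2 to go with that. The forecaster concluded that bond breaking and bond forming would each be about midway, and that the transition state would sit in the middle of the path.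

Now open the calculation, and begin with the carbon-sulfur bond. The optimised reactant has C5-S7 measuring 1.90 Å at the reactant end of the path. Follow the path up to the saddle point and you meet C5-S7 measuring 2.58 Å at the transition state. The forecast of 2.35 Å for C5-S7 proved 0.23 Å too short.

Where does H8 stand? On the carbon side you start from H8-C8 measuring 1.10 Å at the reactant end of the path and come to H8-C8 measuring 1.27 Å at the transition state. On the nitrogen side the optimised structure has H8-N2 measuring 1.46 Å. The forecast of 1.35 Å for H8-N2 proved 0.11 Å too short. For scale, the path ends with H8-N2 measuring 1.03 Å at the product end of the path.

The saddle point carries a single imaginary frequency of 633i cm-1, and the path runs in one stage. Which motion makes up that mode? Of the stretching of the three forming and breaking bonds in the imaginary mode, H8-N2 makes up 60%. Of the stretching of the three forming and breaking bonds in the imaginary mode, C5-S7 makes up 2%.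

Next you need a convention: the charges are IAO charges and the bond orders are of Wiberg's kind, in the IAO basis, at B3LYP-D3(BJ)/def2-SVP. Take the charges atom by atom. Sulfur shows S7 with a charge of 0.85 e at the reactant end of the path beside S7 with a charge of 0.42 e at the transition state. Nitrogen shows N2 with a charge of -1.00 e at the reactant end of the path beside N2 with a charge of -0.82 e at the transition state. The forecaster was wrong to expect negative character to build on nitrogen, which becomes less negative as it takes the proton. At the tertiary carbon you find C5 with a charge of -0.03 e at the reactant end of the path beside C5 with a charge of 0.12 e at the transition state.

How far has each bond come? The saddle point has H8-N2 with a bond order of 0.34, H8-C8 with a bond order of 0.55 and C5-S7 with a bond order of 0.30. Alongside them stands C8-C5 with a bond order of 1.33. H8-N2 stands at 39% of its change in bond order. H8-C8 stands at 43% of its change in bond order. C5-S7 stands at 63% of its change in bond order. At the transition state, C5-S7 is further along than H8-N2. On average the three forming and breaking bonds stand at 48% of their change in bond order at the transition state. And the look of the whole structure? The blind forecast that the transition state would be central holds: this is a central transition state.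

That leaves the energy. The level is ωB97M-V/def2-TZVP//B3LYP-D3(BJ)/def2-SVP in the gas phase, the energies are given in free energy (low modes after Grimme, 1 atm) and a barrier is counted from the minimum at the reactant end of the path, unless something else is named. For the overall step you get a reaction energy that comes to -5.1 kcal/mol between the minima at the two ends of the path, in free energy (low modes after Grimme, 1 atm) at ωB97M-V/def2-TZVP//B3LYP-D3(BJ)/def2-SVP in the gas phase. How high is the climb? It comes out as a 26.7 kcal/mol barrier above the minimum at the reactant end of the path, in free energy (low modes after Grimme, 1 atm) at ωB97M-V/def2-TZVP//B3LYP-D3(BJ)/def2-SVP in the gas phase. The blind forecast of 26.0 kcal/mol for the barrier in free energy (low modes after Grimme, 1 atm) above the minimum at the reactant end of the path at ωB97M-V/def2-TZVP//B3LYP-D3(BJ)/def2-SVP in the gas phase proved 0.7 kcal/mol too low, which counts as a hit.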